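How do I read this step from its two structures: what is each molecule, and which bonds between which atoms differ on the two sides?

Start with the drawing, `C[C:7]#[N+:5][C-:3](c1cccc([N+](=O)[O-])c1)[CH:4]=[CH2:1]>>C[C:7]1=[N:5][C:3](c2cccc([N+](=O)[O-])c2)=[CH:4][CH2:1]1`, and with what sits on the atoms that react. C7, at one end of the reacting chain, carries a methyl group and is joined to N5 by a triple bond. C1, at the other end, is a methylene end, double-bonded to C4, and C4 bears one hydrogen. C3 stands between N5 and C4 and carries a phenyl ring with a nitro group meta to the point of attachment. N5 bears a formal plus charge and C3 a formal minus charge.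

The step drawn here, read from left to right, is a 1,5-electrocyclisation of a C-vinyl nitrile ylide.

The reactant on the left, `[CH2:1]=[CH:4][C-:3]([N+:5]#[C:7]C)c1cccc([N+](=O)[O-])c1`, has the aryl group as its one ring. The product on the right, `C[C:7]1=[N:5][C:3](c2cccc([N+](=O)[O-])c2)=[CH:4][CH2:1]1`, is a five-membered ring of four carbons and one nitrogen. The new bond is C7-C1, and it closes that ring. No bond breaks. C4-C1 drops to a single bond, and C3-C4 rises to a double bond. C7-N5, a triple bond on the left, is a double bond on the right. The formal charges on N5 and C3 are absent on the right. C7 has two neighbours on the left, the methyl carbon and N5, and three on the right, with C1 as the third. In the product, C1 is the one ring carbon with two hydrogens, and it lies between C4 and C7. The aryl group stands on C3, next to the ring nitrogen.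

The two levels differ in how the energy is computed, not in the structures: the geometries are those of B3LYP-D3(BJ)/def2-SVP; by reaction energy is meant the difference between the reactant and the product, each at its lowest located minimum; the energies are electronic, in the gas phase. This step's reaction energy is -43.0 kcal/mol at B3LYP-D3(BJ)/def2-SVP and -41.9 kcal/mol at B3LYP-D3(BJ)/def2-TZVP: a shift of +1.1 kcal/mol. In this class, with 99 steps counted, the median shift is +1.2 kcal/mol, with eight of ten between +0.6 kcal/mol and +1.9 kcal/mol; among those counted, this step lies inside that span. Given a further step of the class, the class's rule gives that step's reaction energy at B3LYP-D3(BJ)/def2-TZVP as the one at B3LYP-D3(BJ)/def2-SVP plus 1.2 kcal/mol, allowing 0.7 kcal/mol, as far as that span reaches from the median; the margin is on the shift between the two levels alone, not on how accurate either level is. Worked on this step, -43.0 kcal/mol plus 1.2 kcal/mol makes -41.8 kcal/mol; the value computed at B3LYP-D3(BJ)/def2-TZVP is -41.9 kcal/mol, 0.1 kcal/mol away, inside the margin. B3LYP-D3(BJ)/def2-TZVP puts this step's reaction energy too high: on the same geometries ωB97M-V/def2-TZVP gives -52.6 kcal/mol.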